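In `c1ccc([N-:9][N+:3]#[CH:7])cc1` a phenyl ring sits on N9 and a lone hydrogen on C7, with N3 standing between them. In the alkyne `c1cncc([C:4]#[CH:6])c1` C6 bears a hydrogen and C4 bears the pyridine ring. The two reacting ends of each molecule can meet in two ways, and the same atoms take part either way. On the path named substituted carbon at carbon, `c1ccc([N-:9][N+:3]#[CH:7])cc1.c1cncc([C:4]#[CH:6])c1>>c1ccc(-[n:9]2[n:3][cH:7][c:4](-c3cccnc3)[cH:6]2)cc1`, C7-C4 and N9-C6 form in the same step, and the product `c1ccc(-[n:9]2[cH:6][c:4](-c3cccnc3)[cH:7][n:3]2)cc1` has the pyridine ring on C4, with ring carbons C7 and C6 as its neighbours. On the path named substituted carbon at nitrogen, `c1ccc([N-:9][N+:3]#[CH:7])cc1.c1cncc([C:4]#[CH:6])c1>>c1ccc(-[n:9]2[n:3][cH:7][cH:6][c:4]2-c2cccnc2)cc1`, C7-C6 and N9-C4 form in the same step, and the product `c1ccc(-[n:9]2[n:3][cH:7][cH:6][c:4]2-c2cccnc2)cc1` has the pyridine ring on C4, next to N9. Each product holds a five-membered ring of two nitrogens and three carbons. In either product the phenyl ring stays on N9, and N3 makes no new bond on either path.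

From the structures one would expect C7 to be the open end of its molecule, and N9 would be the end shielded by the phenyl ring. The forecaster reasoned that C6 should be the alkyne carbon where approach is easiest. It reasoned that the orbital polarization of both partners would pair C7 with C6. The forecaster expected that the other pairing would bring the pyridine ring close to the incoming C7. The forecaster expected that the substituted carbon at nitrogen path would lie lower, and it judged that the gap would be moderate.

Energies are given in electronic energy at ωB97M-V/def2-TZVP//B3LYP-D3(BJ)/def2-SVP in the gas phase and a barrier is counted from the separated molecules, unless something else is named. On the two barriers, the blind forecast that the substituted carbon at nitrogen path would have the lower barrier holds: the barrier in electronic energy above the separated molecules at ωB97M-V/def2-TZVP//B3LYP-D3(BJ)/def2-SVP in the gas phase on the substituted carbon at nitrogen path, 5.8 kcal/mol, is lower than that on the substituted carbon at carbon path, 9.1 kcal/mol. The blind forecast of 2.0 kcal/mol for the gap by which the substituted carbon at nitrogen path would lie below the other, both barriers taken in electronic energy above the separated molecules at ωB97M-V/def2-TZVP//B3LYP-D3(BJ)/def2-SVP in the gas phase, came out 1.3 kcal/mol too small, which counts as a hit. In the calculation, the barrier in electronic energy above the separated molecules at ωB97M-V/def2-TZVP//B3LYP-D3(BJ)/def2-SVP in the gas phase of the substituted carbon at nitrogen path lies 3.3 kcal/mol below that of the substituted carbon at carbon path, and the substituted carbon at nitrogen path is favoured over the substituted carbon at carbon path, of the paths computed.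

What do the two saddle points look like? The reacting atoms form a ring of five atoms in each of them. One optimised structure shows 2.32 Å for C7-C4 and 2.40 Å for N9-C6 at the transition state of the substituted carbon at carbon path. The other shows 2.26 Å for C7-C6 and 2.69 Å for N9-C4 at the transition state of the substituted carbon at nitrogen path.

How far have the new bonds come at these points? By bond order is meant the Wiberg bond order in the IAO basis, at B3LYP-D3(BJ)/def2-SVP. The transition state is early in both paths. In terms of progress, the mean share of their change in bond order that the two forming bonds have made at the transition state of the substituted carbon at carbon path, 16%, and that at the transition state of the substituted carbon at nitrogen path, 14%, are about the same. The balance within each pair of forming bonds is the next question, and here the synchronicity at the transition state of the substituted carbon at nitrogen path, 0.64, is smaller than that at the transition state of the substituted carbon at carbon path, 0.93. For one of the two pairs, C7-C4 and N9-C6 are about equally far along at the transition state of the substituted carbon at carbon path.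

The two products come next: the reaction energy in electronic energy between the separate, relaxed molecules of the two sides at ωB97M-V/def2-TZVP//B3LYP-D3(BJ)/def2-SVP in the gas phase on the substituted carbon at carbon path, -109.9 kcal/mol, and that on the substituted carbon at nitrogen path, -109.7 kcal/mol, are about the same. The functional used for the geometries gives its own pair of barriers: the barrier in electronic energy above the separated molecules at B3LYP-D3(BJ)/def2-SVP in the gas phase on the substituted carbon at carbon path, 6.0 kcal/mol, is higher than that on the substituted carbon at nitrogen path, 0.8 kcal/mol.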